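Note to self, reading the drawing: in `O=[c:5]1[o:2][n:7][c:1]([CH2:4]c2ccc(Cl)cc2)[o:9]1` the methylene C4 sits on C1 and carries a para-chlorophenyl group, while C5 carries a carbonyl oxygen outside the ring. The whole step as drawn is `O=[c:5]1[o:2][n:7][c:1]([CH2:4]c2ccc(Cl)cc2)[o:9]1>>O=[C:5]=[O:2].Clc1ccc([CH2:4][N:7]=[C:1]=[O:9])cc1`. The step drawn here, read from left to right, is a loss of carbon dioxide from a dioxazolone to an isocyanate (the Lossen type).

The left side is one molecule, built on a five-membered ring. Walking round it gives C5, O2, N7, C1, O9 and back to C5. The right side is two molecules: carbon dioxide, `O=[C:5]=[O:2]`, made of C5, O2 and the old carbonyl oxygen, and the open-chain isocyanate `Clc1ccc([CH2:4][N:7]=[C:1]=[O:9])cc1`, which holds N7, C1, O9 and the methylene with its aryl group.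

Three bonds break and one forms. N7-O2, the nitrogen-oxygen bond of the ring, breaks. C5-O9 breaks as well, and that cut separates the carbon dioxide unit from the rest. Outside the ring, C4-C1 breaks. The new bond is C4-N7: the methylene is on carbon on the left and on nitrogen on the right, and N7 carries no substituent outside the ring until that bond exists. Two drawn single bonds change too: C1-O9 rises to a double bond, and O2-C5 rises to a double bond. O2 ends up in carbon dioxide, O9 in the isocyanate.

The class is one in which one molecule becomes two; energies, geometries and harmonic frequencies alike come from B3LYP-D3(BJ)/def2-SVP, gas phase; both reaction energies are differences between the separate, relaxed molecules of the two sides, product side less reactant side; free energies are for ideal gases at 298.15 K, each species at 1 atm. This step's reaction energy is -38.6 kcal/mol in electronic energy and -52.8 kcal/mol in free energy: a correction of -14.2 kcal/mol. The entropy term alone comes to -13.0 kcal/mol: two molecules move and turn freely where one did, and what was vibration is now free motion; the rest of the correction, -1.2 kcal/mol, is zero-point energy and thermal enthalpy. Over 8,144 computed steps of every class in which one molecule becomes two (up to 24 non-hydrogen atoms), the correction has a median of -15.1 kcal/mol, and four in five lie between -17.1 kcal/mol and -13.3 kcal/mol; without a class to go by, the estimate is the electronic reaction energy less 15.1 kcal/mol, give or take 2.0 kcal/mol. The margin is too narrow for some kinds of splitting, though, which take off about 18 kcal/mol. -14.1 kcal/mol is the median correction of 256 counted steps of this one class; four in five of them lie from -14.6 kcal/mol to -13.7 kcal/mol; this step lies inside that range. For a further step of the class: take 14.1 kcal/mol off its electronic reaction energy to obtain the one in free energy; margin 0.5 kcal/mol, as far as that range reaches from the median; the margins told here describe the correction's spread, not the reaction energy's accuracy. This step by the coarser rule: -53.7 kcal/mol, against -52.8 kcal/mol from the calculation, a gap of 0.9 kcal/mol, inside that rule's margin of 2.0 kcal/mol. With the class's median instead, -38.6 kcal/mol less 14.1 kcal/mol makes -52.7 kcal/mol, 0.1 kcal/mol away from the computed -52.8 kcal/mol, inside the class's margin of 0.5 kcal/mol; the nearer estimate is the class's.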